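`CCC[C@@H:6]([CH2:7]C)[O:8][C:3](SC)=[S:9]`

On C6 sit a propyl group and O8, and on the neighbouring C7 sit a methyl group and H7, all in `CCC[C@@H:6]([CH2:7]C)[O:8][C:3](SC)=[S:9]`. O8 links C6 to C3, and C3 holds the thiocarbonyl sulfur S9 plus a methylthio group. Both C6 and C7 are secondary carbons. Whole step, for my own reference: `CCC[C@@H:6]([CH2:7]C)[O:8][C:3](SC)=[S:9]>>CCC/[CH:6]=[CH:7]/C.CS[C:3](=[O:8])[SH:9]`. The step drawn here, read from left to right, is a Chugaev elimination.

What the drawing forces: H7-S9 forms, H7-C7 breaks and C6-O8 breaks. C7-C6 rises to a double bond, O8-C3 rises to a double bond, and C3-S9 drops to a single bond. Counting H7, C7, C6, O8, C3 and S9, the reacting atoms form a ring of six atoms at the transition state.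

From the structures one would expect partial positive character to develop at C6 as C6-O8 stretches. The forecaster reasoned that the alkyl groups on both carbons would help carry that character and lower the barrier somewhat. It thought that the thiocarbonyl sulfur would be a soft and only moderately basic acceptor, so some barrier should remain. The forecaster argued that S9 should be a good acceptor for H7 while C6-O8 should stay anchored as a strong single bond. It concluded that H7-C7 would change before H7-S9 and that C6-O8 would lag behind. It expected a central transition state, with the hydrogen transfer advanced and the carbon-oxygen cleavage incomplete. It pictured a single saddle with no intermediate, so the path would run in one stage.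

Now the path. What follows is electronic energy at B3LYP-D3(BJ)/def2-SVP in the gas phase, with each barrier counted from the minimum at the reactant end of the path, wherever nothing else is named. By bond order is meant the Wiberg bond order in the IAO basis, by charge the IAO charge. Look at H7 and C6-O8: the point at 2% of the stretch of the path in which the bonds change has an electronic energy at B3LYP-D3(BJ)/def2-SVP in the gas phase of 15.8 kcal/mol above the minimum at the reactant end of the path, with 2.28 Å for H7-S9 (bond order 0.04), 1.10 Å for H7-C7 (0.89), 1.58 Å for C6-O8 (0.79).

Where does the transition state lie? The transition state comes at 55% of the stretch of the path in which the bonds change. The blind forecast that the transition state would be central holds: judged by how far the bond changes have come at the transition state, 44% on average (under 40% early, over 60% late), the transition state is central; the per cent of the stretch says where it lies on the way, which is another measure.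

The height of the saddle comes out as a barrier of 37.2 kcal/mol at ωB97M-V/def2-TZVP//B3LYP-D3(BJ)/def2-SVP in the gas phase, in electronic energy, above the minimum at the reactant end of the path. Beside that value stands a barrier of 31.6 kcal/mol at B3LYP-D3(BJ)/def2-SVP in the gas phase, in electronic energy, above the minimum at the reactant end of the path. The blind forecast of 33.0 kcal/mol for the barrier in electronic energy above the minimum at the reactant end of the path at B3LYP-D3(BJ)/def2-SVP in the gas phase turned out 1.4 kcal/mol too high, which counts as a hit.

Do the bonds change together or one after the other? Along the path C6-O8 changes before H7-C7, and along the path H7-S9 lags behind C6-O8. The forecast that C6-O8 would lag behind therefore does not hold. On the two bonds at H7, the blind forecast that H7-C7 would change before H7-S9 along the path stays open: the calculation does not settle it. The forecast that the path would run in one stage holds: the path has a single stage.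

Next, H7 and C6-O8 again: the point at 74% of the stretch of the path in which the bonds change has an electronic energy at B3LYP-D3(BJ)/def2-SVP in the gas phase of 24.4 kcal/mol above the minimum at the reactant end of the path, with 1.42 Å for H7-S9 (bond order 0.77), 1.68 Å for H7-C7 (0.16), 2.25 Å for C6-O8 (0.07). From the point at 74% of that stretch the energy has 19.9 kcal/mol yet to fall to the minimum at the product end of the path. The calculation gives a reaction energy of 4.5 kcal/mol at B3LYP-D3(BJ)/def2-SVP in the gas phase, in electronic energy, between the minima at the two ends of the path.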